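`C[Si](C)(C)C[C:5]1=[C:2](C(F)(F)F)[CH2:1][C:9](=[O:8])[CH2:7]1`

What sits on the atoms at stake? C5 carries the trimethylsilylmethyl group and C2 the trifluoromethyl group, with a double bond between the two. C1 and C7 are methylene carbons, and each is bonded to the carbonyl carbon C9, which is double-bonded to O8. The ring of the reactant has five atoms. The step as drawn is `C[Si](C)(C)C[C:5]1=[C:2](C(F)(F)F)[CH2:1][C:9](=[O:8])[CH2:7]1>>C[Si](C)(C)C[C:5]([C:2](C(F)(F)F)=[CH2:1])=[CH2:7].[C-:9]#[O+:8]`. As drawn, from left to right, this step is a cheletropic loss of carbon monoxide from a cyclic ketone to a diene. C1-C9 and C7-C9 break, C1-C2 and C5-C7 each rise to a double bond, C9-O8 rises to a triple bond, and C2-C5 drops to a single bond.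

What should one believe before any number? From the structures the forecaster expected one stage: a single transition state and no intermediate. The forecaster reasoned that two strong carbon-carbon sigma bonds would have to weaken before the new pi bonds and the carbon monoxide repaid them. It expected a costly step for that reason. The forecaster reasoned that the unsymmetric substitution would keep the two cleavages from running in step. If C1-C9 loosened first, positive character should sit at C1 and C5, where the carbon-silicon bond of the trimethylsilylmethyl group could stabilise it. If C7-C9 loosened first, positive character would sit at C7 and C2, on the carbon with the trifluoromethyl group. The forecaster judged that worse and expected C1-C9 to run ahead. The forecaster reasoned that much of the bond reorganisation would have to come before the diene formed, and it expected a central transition state.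

Terms come next. By bond order is meant the Wiberg bond order in the IAO basis, and energies are given in electronic energy at B3LYP-D3(BJ)/def2-SVP in the gas phase, unless something else is named, and a barrier is counted from the minimum at the reactant end of the path.

Start with C1-C9 and C7-C9: how long are they at a point on the way up? At 24% of the stretch of the path in which the bonds change the electronic energy at B3LYP-D3(BJ)/def2-SVP in the gas phase is 38.5 kcal/mol above the minimum at the reactant end of the path, with C1-C9 at 1.77 Å (bond order 0.80), C7-C9 at 1.84 Å (0.75).

Where does the transition state lie? The transition state lies at 53% of the stretch of the path in which the bonds change. The blind forecast that the transition state would be central holds: judged by how far the bond changes have come, the transition state is central.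

How high is the climb to that point? The path has a barrier in electronic energy above the minimum at the reactant end of the path at B3LYP-D3(BJ)/def2-SVP in the gas phase that comes to 56.4 kcal/mol. Beside it stands a barrier in electronic energy above the minimum at the reactant end of the path at ωB97M-V/def2-TZVP//B3LYP-D3(BJ)/def2-SVP in the gas phase that comes to 58.1 kcal/mol. As for that height, the blind forecast of 45.0 kcal/mol for the barrier in electronic energy above the minimum at the reactant end of the path at B3LYP-D3(BJ)/def2-SVP in the gas phase came out 11.4 kcal/mol too low.

And how do C1-C9 and C7-C9 compare at the saddle point? C7-C9 and C1-C9 are about equally far along at the transition state. Over the whole stretch, C1-C9 reaches half of its change at 48% of the stretch of the path in which the bonds change, and C7-C9 reaches half of its change at 46% of that stretch. The blind forecast that C1-C9 would change before C7-C9 along the path stays open: the calculation does not settle it. The forecast that the path would run in one stage holds: along the path the bonds change in one stage.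

And further along, how much is left of C1-C9 and C7-C9? At 97% of the stretch of the path in which the bonds change the electronic energy at B3LYP-D3(BJ)/def2-SVP in the gas phase is 41.7 kcal/mol above the minimum at the reactant end of the path, with C1-C9 at 2.65 Å (bond order 0.06), C7-C9 at 2.66 Å (0.06). The point at 97% of that stretch is not the path's end: its energy stands 9.2 kcal/mol above the minimum at the product end of the path. The calculation gives a reaction energy in electronic energy between the minima at the two ends of the path at B3LYP-D3(BJ)/def2-SVP in the gas phase that comes to 32.5 kcal/mol. This step's reaction energy is better taken from ωB97M-V/def2-TZVP, which on the same geometries gives +27.4 kcal/mol.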